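`Cc1ccc([C:1]([O:2][CH2:6][CH:9]=[CH2:7])=[CH2:4])cc1>>Cc1ccc([C:1](=[O:2])[CH2:4][CH2:7][CH:9]=[CH2:6])cc1`

`FC(F)(F)O[C:1]([O:2][CH2:6][CH:9]=[CH2:7])=[CH2:4]>>FC(F)(F)O[C:1](=[O:2])[CH2:4][CH2:7][CH:9]=[CH2:6]`

Taken from left to right as drawn, the one reaction is a Claisen-type [3,3]-sigmatropic rearrangement of an allyl vinyl or allyl aryl ether, sulfide or amine and so is the other.

Both the 4-methylphenyl member and the trifluoromethoxy member have the same reacting stretch on the left-hand side. C1 holds oxygen O2 by a single bond and a methylene end, C4, by a double bond. O2 carries an allyl chain: C6 is the methylene on oxygen, C9 the middle carbon and C7 the end methylene, with a double bond between C9 and C7. On the right-hand side of both stands a carbonyl at C1 with an open chain running from C4 through C7 and C9 to the end methylene C6. The new bond is C4-C7, and the bond that is gone is O2-C6. C1-O2 rises to a double bond and C6-C9 rises to a double bond, while C4-C1 drops to a single bond and C9-C7 drops to a single bond. The one group changed stands on C1, an atom whose bonds change, on both sides. In the 4-methylphenyl member a ring carbon is bonded to C1, and the methyl group stands at the opposite ring position. In the trifluoromethoxy member the group's oxygen is bonded to C1, and the three fluorines stand on the carbon beyond it.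

The four numbers rest on the structures optimised in the gas phase; lower means more negative or less positive, and a lower member is named only where the two differ by more than 1.0 kcal/mol; the four reaction energies are electronic energies, computed at B3LYP-D3(BJ)/def2-SVP; both reaction energies are defined alike: the difference between the reactant and the product, each at its lowest located minimum, with the left-hand side subtracted.

The 4-methylphenyl member's reaction energy in the gas phase amounts to -20.8 kcal/mol, the trifluoromethoxy member's to -31.2 kcal/mol, so that the trifluoromethoxy member lies 10.4 kcal/mol lower.

The reaction energies in a conductor-like polarizable continuum model of toluene are -21.6 kcal/mol (the 4-methylphenyl member) and -31.7 kcal/mol (the trifluoromethoxy member), so that the trifluoromethoxy member lies 10.1 kcal/mol lower.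

The difference, the trifluoromethoxy member's reaction energy less the 4-methylphenyl member's, is itself a reaction energy: that of a formal exchange, the trifluoromethoxy member's reaction run forwards and the 4-methylphenyl member's run backwards.

On going from the gas phase to the conductor-like model of toluene the reaction energy of the 4-methylphenyl member shifts by -0.8 kcal/mol, the one of the trifluoromethoxy member by -0.5 kcal/mol; that takes the difference from -10.4 kcal/mol to -10.1 kcal/mol: a change of 0.3 kcal/mol.

The count for this class covers 1,477 pairs built from 1,515 reactions: one reaction energy shifts by 0.6 kcal/mol and a pair's difference by 0.3 kcal/mol (median sizes); in eight pairs out of ten the difference changes by 0.6 kcal/mol at most; 1,083 pairs can be ranked in the gas phase, and in the conductor-like model of toluene the ranking is unchanged in 1,015, reversed in none and lost, as too close, in 68; this pair is part of that count.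

Looking ahead to the next pair of this class, carry the difference in the gas phase over unchanged; eight times out of ten the difference in the conductor-like model of toluene lies within 0.6 kcal/mol of that; in 1,015 of the 1,083 ranked pairs the lower member stays the same; one reaction energy alone shifts by 0.6 kcal/mol in the median, at least double the 0.3 kcal/mol of a difference; whether the continuum model is right in itself, these counts do not say.

In this pair the difference changes by 0.3 kcal/mol, within the rule's 0.6 kcal/mol; in the gas phase as in the conductor-like model of toluene, the lower reaction energy belongs to the trifluoromethoxy member.

How often such an estimate holds was counted on some computed cases of the class; for further cases it may hold less often.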